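`COC(=O)[C:4]1=[CH:8][CH:6]=[CH:2][S:9][C:5]1(C)C>>COC(=O)[C:4](/[CH:8]=[CH:6]\[CH:2]=[S:9])=[C:5](C)C`

`C[C:5]1(C)[CH:4]=[CH:8][CH:6]=[CH:2][S:9]1>>C[C:5](C)=[CH:4]/[CH:8]=[CH:6]\[CH:2]=[S:9]`

The two reactions shown share their class: either one, taken from left to right as drawn, is a six-electron ring opening of a 2H-thiopyran, in which the bond from sulfur to the saturated ring carbon breaks, to an open-chain thiocarbonyl compound with a cis middle double bond.

One group on C4 separates the two structures: the methoxycarbonyl member bears a methoxycarbonyl group on that carbon, the hydrogen member a hydrogen atom. On the left-hand side of each reaction stands a six-membered ring of sulfur and five carbons. In this ring, S9 is bonded to C2 and to C5, C5 carries two methyl groups and is bonded to C4, and the double bonds are C4-C8 and C6-C2. On the right-hand side stands an open chain that runs from C5, with its two methyl groups, through C4, C8, C6 and C2 to S9, where it ends. The bond S9-C5 is gone, and the ring with it. C5-C4, C8-C6 and S9-C2 are double bonds on the right-hand side and single bonds on the left-hand side; C4-C8 and C6-C2 are single bonds on the right-hand side. The changed group stands on C4 on both sides, directly on an atom whose bonds change. On the left-hand side, C4 is the ring neighbour of C5, the carbon bonded to S9. On the right-hand side, C4 is joined to C5 by a double bond and to C8 by a single bond.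

Right-hand side less left-hand side, taken between the reactant and the product, each at its lowest located minimum: that is either member's reaction energy; neither the level nor the medium changes: each number is a reaction energy at B3LYP-D3(BJ)/def2-SVP in the gas phase; reaction energies are ranked with their signs, the more negative being the lower, and not ranked at 1.0 kcal/mol or less apart; neither kind of energy has structures of its own: structures and harmonic frequencies are those of B3LYP-D3(BJ)/def2-SVP; the conditions behind a free energy are an ideal gas at 1 atm for each molecule, and 298.15 K. For the reaction energy in electronic energy the calculation returns 17.8 kcal/mol for the methoxycarbonyl member and 10.9 kcal/mol for the hydrogen member, so that the hydrogen member lies 6.9 kcal/mol lower. The methoxycarbonyl member's reaction energy in free energy amounts to 14.9 kcal/mol, the hydrogen member's to 7.8 kcal/mol; the hydrogen member's reaction energy is the lower of the two, by 7.1 kcal/mol. Subtracting the methoxycarbonyl member's reaction energy from the hydrogen member's gives the energy of a formal exchange: the hydrogen member's reaction forwards, the methoxycarbonyl member's backwards. From electronic energy to free energy, -2.9 kcal/mol is the shift of the methoxycarbonyl member's reaction energy and -3.1 kcal/mol that of the hydrogen member's; that takes the difference from -6.9 kcal/mol to -7.1 kcal/mol: a change of 0.2 kcal/mol. Within the class (222 counted pairs from 205 reactions), this change of the kind of energy shifts a reaction energy by 2.8 kcal/mol and the difference within a pair by 0.3 kcal/mol, median sizes; in eight pairs out of ten the difference changes by at most 0.6 kcal/mol; of 181 pairs with a lower member in electronic energy, that member is still the lower in free energy in 171, the other one in none, and the call is too close in 10; this pair was itself counted. On a further pair from this class, the difference in electronic energy is kept as the estimate in free energy, with 0.6 kcal/mol either way covering eight cases out of ten; the ranking is kept in 171 of 181 ranked pairs; the 0.3 kcal/mol of a difference compares with 2.8 kcal/mol for a reaction energy on its own: at least double; the 0.6 kcal/mol reflects how the differences scatter, not how accurate the harmonic treatment is. Held against that rule, this pair's difference changes by 0.2 kcal/mol, within the rule's 0.6 kcal/mol; and the hydrogen member keeps the lower reaction energy from electronic energy to free energy.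

How often such an estimate holds was counted on some computed cases of the class; for further cases it may hold less often.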